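`C/[CH:8]=[CH:4]/N.N[CH:14]=[O:5]>>C[C@H:8]1[O:5][C@@H:14](N)[C@@H:4]1N` is the first reaction, and `[H]/[N:13]=[CH:9]/[C:12]1(N)C[CH:2]1C.[H][H]>>C[CH2:2]C/[C:12](N)=[CH:9]/[NH2:13]` is the second. Between the closure of an oxygen-containing four-membered ring from an amino alkene and formamide, and the addition of dihydrogen to a cyclopropyl imine that opens its three-membered ring, which reaction has the higher barrier in electronic energy, which has the higher barrier in free energy, and how far does the gap between them move from the one kind of energy to the other?

The first reaction starts from a small alkene with an amino group at one end. Its double bond runs between C4 and C8. C4 carries the amino group and one hydrogen, and C8 carries a methyl group and one hydrogen. Formamide supplies the remaining atoms: C14 bears an amino group, one hydrogen and a double bond to O5.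

Two bonds form here. C4-C14 joins the amino-bearing alkene carbon to the carbonyl carbon of formamide, and C8-O5 joins the methyl-bearing alkene carbon to the carbonyl oxygen. C4-C8 drops to a single bond, and C14-O5 drops to a single bond. Each of these four atoms keeps its old neighbour and takes on a new one. At the transition state the reacting atoms form a ring of four atoms, running C4, C8, O5, C14.

What stands at the end is an oxetane, a saturated ring of four atoms with one oxygen in it. C8 keeps its methyl group, C4 keeps its amino group, and C14 is bonded to both its amino nitrogen and O5. All three ring carbons carry a stereo mark in the drawing. Neither double bond of the starting molecules is left.

The second reaction starts from a cyclopropane ring that bears an imine. The ring holds C12, C2 and one methylene carbon. C12 carries an amino group and the imine carbon C9, while C2 carries a methyl group and one hydrogen. C9 has a double bond to N13, and N13 bears one hydrogen. Dihydrogen, Ha-Hb, supplies the remaining atoms.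

Two bonds form here, C2-Hb and N13-Ha, and two bonds break, Ha-Hb and C2-C12. N13-C9 drops to a single bond, and C12-C9 rises to a double bond. At the transition state the reacting atoms form a ring of six atoms, running N13, Ha, Hb, C2, C12, C9.

At the end the three-membered ring is gone and an open chain stands in its place. The chain runs from the methyl group through C2, now a methylene carbon that holds Hb, and through the former ring methylene to C12. C12 keeps its amino group and has a double bond to C9. N13 on C9 is now an amino group that holds Ha beside its old hydrogen. The product is an alkene with an amino group on each of its two carbons.

Some features recur in the two drawings. Each holds amino groups on carbon and a methyl group on a carbon at the changing bonds. Each starts with a double bond from carbon to a heteroatom that ends single. Laid side by side, in the second reaction a hydrogen is among the atoms whose bonds form or break, in the first reaction none is; both start from two molecules and end as one; the two are paired because their electronic barriers lie within 5.0 kcal/mol, their heavy atoms within three, they share no molecule and are not of one class.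

The drawings part in much else. The first reaction builds a ring and the second opens one. Nitrogen stands among the reacting atoms of the second drawing alone, and oxygen among those of the first alone. The first product holds no double bond, whereas the second product holds one between two carbons.

All barriers here stand at ωB97M-V/def2-TZVP on geometries from B3LYP-D3(BJ)/def2-SVP in the gas phase; each barrier is counted from the separated molecules. A frequency calculation at B3LYP-D3(BJ)/def2-SVP gives the zero-point and thermal terms; the temperature is 298.15 K.

For the first reaction, in kcal/mol: 62.4 in electronic energy, 63.0 with zero-point energy, 62.2 as an enthalpy, 74.8 as a free energy (harmonic, 1 atm), 73.2 as a free energy (low modes after Grimme, 1 M).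

For the second reaction, in kcal/mol: 58.4 in electronic energy, 60.4 with zero-point energy, 58.3 as an enthalpy, 67.8 as a free energy (harmonic, 1 atm), 65.9 as a free energy (low modes after Grimme, 1 M).

From 1 atm to 1 M both free-energy barriers fall by 1.9 kcal/mol at 298.15 K (RT ln 24.46): in each reaction two molecules become one saddle point. Apart from the standard state, the last step moves the first reaction's barrier by about +0.3 and the second's by about -0.1 kcal/mol: the low modes' treatment after Grimme.

In electronic energy the first reaction's barrier is the higher by 4.0 kcal/mol, in free energy (low modes after Grimme, 1 M) by 7.3 kcal/mol: the gap has grown by 3.3 kcal/mol.

Zero-point energy changes the first reaction's barrier less the second's by -1.4, the step to enthalpy by +1.3, the step to free energy by +3.1 and the last step by +0.3 kcal/mol; a plus raises the first reaction's barrier against the second's.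

The largest of the four parts is that of the step to free energy; among pairs of this kind (a hydrogen at the changing bonds in one reaction alone; both from two molecules to one) chosen as this one is, computed alike, in which one step leads at all, it is that step in 42 of every 100; the parts of the step to free energy and of zero-point energy have opposite signs.

Going from enthalpy to free energy (harmonic, 1 atm) moves the first reaction's barrier by +12.6 and the second reaction's by +9.5 kcal/mol: the first reaction's step is the higher by 3.1 kcal/mol.

The first reaction: translation +10.6, rotation +5.2, vibrations -3.2 kcal/mol: together the step of +12.6 kcal/mol from enthalpy to free energy (harmonic, 1 atm).

Of the second reaction's step of +9.5 kcal/mol from enthalpy to free energy (harmonic, 1 atm), translation gives +8.3, rotation +0.9, the vibrations +0.3 kcal/mol.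

The gap between the two steps comes from the motion of whole molecules (translation and rotation), 6.6 kcal/mol; 3.5 kcal/mol of it is taken back by the vibrations; the larger of the two differences comes from the motion of whole molecules in 82 of 100 pairs of this kind in which this step leads.

In this pair the two zero-point steps stand the other way round; in 67 of 100 pairs of this kind the zero-point step is the lower where a hydrogen is among the atoms whose bonds form or break; this share is counted over all pairs of the kind, and asks only which zero-point step is the lower.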